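One change only: the ring substituent is an ethoxy group in one structure and a 4-cyanophenyl group in the other, and everything else stays put. The ethoxy member, drawn with labels: `CCOc1cc[c:6]2c(c1)[c:3]([C:9](=[O:2])[O-:10])[n:7][o:4]2>>CCOc1cc[c:6]([O-:4])c([C:3]#[N:7])c1.[C:9](=[O:2])=[O:10]`. The 4-cyanophenyl member starts from `N#Cc1ccc(-c2cc[c:6]3c(c2)[c:3]([C:9](=[O:2])[O-:10])[n:7][o:4]3)cc1`.

Reading the drawing: the five-membered ring runs through C3, N7, O4, C6 and one unlabelled fusion carbon. The carboxylate carbon C9 hangs on C3, and its oxygen O10 carries the negative charge in both structures. Two bonds break, C9-C3 and N7-O4. Carbon dioxide leaves as C9-O10 goes from a single to a double bond, the product draws C3-N7 as a triple bond, and O4 stays on C6 as an oxide with the negative charge.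

Where is the varied group? It stands on the benzene ring, on the carbon para to C6, three bonds from C6 and three from C3. It sits on no atom that gains or loses a bond, and next to none: it is further off. The ethoxy group is joined through its oxygen. The 4-cyanophenyl group is joined through a ring carbon, with the cyano group para to that link.

Open questions for these notes: what does this swap do to the barrier, what happens at each breaking bond, and where does the step end?

Energies come in here: unless something else is named, barriers are counted from the reactant at its lowest located minimum and given in electronic energy, in a conductor-like polarizable continuum model of acetonitrile, at ωB97M-V/def2-TZVP//B3LYP-D3(BJ)/ma-def2-SVP (with p functions on hydrogen); the geometries were optimised in that medium too. Across the pair, from the 4-cyanophenyl member to the ethoxy member the barrier in electronic energy above the reactant at its lowest located minimum at ωB97M-V/def2-TZVP//B3LYP-D3(BJ)/ma-def2-SVP (with p functions on hydrogen) in a conductor-like polarizable continuum model of acetonitrile goes up by 3.0 kcal/mol, from 27.7 kcal/mol to 30.7 kcal/mol.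

Now the two saddle points. Bond orders are Wiberg bond orders in the IAO basis, at B3LYP-D3(BJ)/ma-def2-SVP (with p functions on hydrogen). O4 is tied to the substituted ring through C6. The bond to ask about next is N7-O4, then C9-C3. Which of the two has come further in each structure? At the transition state of the ethoxy member, N7-O4 is further along than C9-C3. Turning to the 4-cyanophenyl structure, N7-O4 is further along than C9-C3 at the transition state of the 4-cyanophenyl member.

Side by side, how far has each bond come, and how evenly do the two break? The two members are about the same in the mean share of their change in bond order that the two breaking bonds have made, the share of its change in bond order that C9-C3 has made, the share of its change in bond order that N7-O4 has made and the synchronicity, all at the transition state. And where on the path does the saddle point sit? The transition state is central in both members.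

Where does the step end for each structure, once the fragments have separated and relaxed? The reaction energy in electronic energy between the separate, relaxed molecules of the two sides at ωB97M-V/def2-TZVP//B3LYP-D3(BJ)/ma-def2-SVP (with p functions on hydrogen) in a conductor-like polarizable continuum model of acetonitrile for the ethoxy member, -20.4 kcal/mol, is higher than that for the 4-cyanophenyl member, -23.9 kcal/mol.

Last, to set beside the barriers above: the barrier in electronic energy above the reactant at its lowest located minimum at B3LYP-D3(BJ)/ma-def2-SVP (with p functions on hydrogen) in a conductor-like polarizable continuum model of acetonitrile for the ethoxy member, 22.8 kcal/mol, is higher than that for the 4-cyanophenyl member, 19.5 kcal/mol.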